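`C[B:9](C)[O:1][C:7](c1ccc(Br)cc1)=[CH2:6].[CH2:5]=[O:4]>>C[B:9](C)[O:4][CH2:5][CH2:6][C:7](c1ccc(Br)cc1)=[O:1]` is the 4-bromophenyl member, and `C[B:9](C)[O:1][C:7](C(F)(F)F)=[CH2:6].[CH2:5]=[O:4]>>C[B:9](C)[O:4][CH2:5][CH2:6][C:7](C(F)(F)F)=[O:1]` is the trifluoromethyl member. One class holds both reactions shown: taken from left to right as drawn, either one is an aldol addition of a boron enolate to an aldehyde over a ring of six in which boron passes from the enolate's oxygen to the aldehyde's.

The two structures differ at one place, the group on C7: the 4-bromophenyl member carries a 4-bromophenyl group there, and the trifluoromethyl member carries a trifluoromethyl group. Each left-hand side holds two molecules. One is the enolate, in which C7 is double-bonded to the methylene carbon C6 and single-bonded to O1, and O1 is bonded to the boron atom B9. The other is the aldehyde, with a double bond between C5 and O4. Each right-hand side holds one open-chain molecule, a ketone: the chain runs from O1, double-bonded to C7, through C6 and C5 to O4, and O4 bears B9. In both members C6-C5 is a new bond, B9-O4 is a new bond, and O1-B9 is lost. As drawn, C7-O1 rises to a double bond, while C6-C7 and O4-C5 each drop to a single bond. On each side the changed group is attached directly to C7, the atom shared by C7-O1 and C6-C7. Of the bonds that form or break, C6-C5, B9-O4 and O1-B9, none touches C7.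

Both reaction energies are defined alike: the difference between the separate, relaxed molecules of the two sides, with the left-hand side subtracted; the four numbers rest on the structures optimised at B3LYP-D3(BJ)/def2-SVP; lower means more negative or less positive, and a lower member is named only where the two differ by more than 1.0 kcal/mol; neither the kind of energy nor the medium changes: each number is an electronic reaction energy in the gas phase. At B3LYP-D3(BJ)/def2-SVP the reaction energy of the 4-bromophenyl member is -37.0 kcal/mol and that of the trifluoromethyl member -31.8 kcal/mol; the difference comes to 5.2 kcal/mol, and the lower value belongs to the 4-bromophenyl member. The reaction energies at ωB97M-V/def2-TZVP are -35.0 kcal/mol (the 4-bromophenyl member) and -30.8 kcal/mol (the trifluoromethyl member); the difference comes to 4.2 kcal/mol, and the lower value belongs to the 4-bromophenyl member. Subtracting the 4-bromophenyl member's reaction energy from the trifluoromethyl member's gives the energy of a formal exchange: the trifluoromethyl member's reaction forwards, the 4-bromophenyl member's backwards. Putting ωB97M-V/def2-TZVP in place of B3LYP-D3(BJ)/def2-SVP shifts the 4-bromophenyl member's reaction energy by +2.0 kcal/mol and the trifluoromethyl member's by +1.0 kcal/mol; the difference reads +5.2 kcal/mol at B3LYP-D3(BJ)/def2-SVP and +4.2 kcal/mol at ωB97M-V/def2-TZVP and so changes by 1.0 kcal/mol. For 43 counted pairs from 38 reactions of the class, one reaction energy shifts by 1.4 kcal/mol and a pair's difference by 0.3 kcal/mol (median sizes); in eight pairs out of ten the difference changes by 0.8 kcal/mol at most; of 29 pairs with a lower member at B3LYP-D3(BJ)/def2-SVP, that member is still the lower at ωB97M-V/def2-TZVP in 27, the other one in none, and the call is too close in 2; this pair is one of the pairs counted for the class. Given a further pair from this class, the difference at ωB97M-V/def2-TZVP can be put equal to the one at B3LYP-D3(BJ)/def2-SVP, a rule that is off by 0.8 kcal/mol or less eight times out of ten; the lower member stays the lower in 27 of 29 pairs that can be ranked; single reaction energies are shifted at least twice as much, 1.4 kcal/mol against 0.3 kcal/mol in the median; what is measured is the change of level, not the error of either level. Carried over unchanged, this pair's difference would be off by 1.0 kcal/mol, outside the 0.8 kcal/mol allowed; at B3LYP-D3(BJ)/def2-SVP as at ωB97M-V/def2-TZVP, the lower reaction energy belongs to the 4-bromophenyl member.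

How often such an estimate holds was counted on some computed cases of the class; for further cases it may hold less often.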